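`COB(OC)[C@@H]1[C@@H](C)[C@@H:4]2[N:8]=[N:5][C@H:9]1[CH:2]=[N:3]2>>COB(OC)[C@@H]1[C@@H](C)[CH:4]=[N:3][CH:2]=[CH:9]1.[N:5]#[N:8]`

`C[C@@H]1[C@@H](C=O)[C@@H:9]2[CH:2]=[N:3][C@H:4]1[N:8]=[N:5]2>>C[C@@H]1[C@@H](C=O)[CH:9]=[CH:2][N:3]=[CH:4]1.[N:5]#[N:8]`

Read from left to right, both reactions drawn here are of one class: each is a retro-Diels-Alder loss of dinitrogen from the bridged adduct of an azine and an alkene or allene.

Same core in both: a bridged bicycle with bridgeheads C4 and C9, joined by three two-atom bridges. One bridge is N5-N8, drawn as a double bond. The second is C2 and N3, with N3-C2 also drawn double. The third is a pair of saturated ring carbons: one carries a methyl group and is bonded to C4, and the other carries the varied group and is bonded to C9. Besides that, C9 is bonded to N5 and C2, and C4 to N8 and N3.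

Both reactions break the same two bonds, C9-N5 and N8-C4, and no bond forms between atoms that start out unbonded. Among the bonds that stay, N5-N8 rises to a triple bond, C9-C2 and C4-N3 each rise to a double bond, and N3-C2 drops to a single bond.

The one change is on the saturated carbon next to C9: the dimethoxyboryl member has a dimethoxyboryl group there, attached through boron, and the formyl member has a formyl group, attached through its carbon. That ring carbon stands outside the two breaking bonds.

Each member gives dinitrogen, built from N5 and N8, and a dihydropyridine that keeps the methyl group and the varied group on its two saturated carbons. That dihydropyridine is a six-membered ring with one nitrogen.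

Both kinds of energy are computed on one set of geometries, optimised at B3LYP-D3(BJ)/def2-SVP, with the harmonic frequencies from there; no lower barrier is named where the two lie within 1.0 kcal/mol; the zero of both barriers is the reactant at its lowest located minimum; the level and the medium stay the same throughout: B3LYP-D3(BJ)/def2-SVP, in the gas phase; a free energy here means 298.15 K and an ideal gas at 1 atm for every molecule.

In electronic energy, the dimethoxyboryl member has a barrier of 8.4 kcal/mol and the formyl member one of 7.4 kcal/mol; the gap, 1.0 kcal/mol, is too close to call.

The barriers in free energy are 6.4 kcal/mol for the dimethoxyboryl member and 5.3 kcal/mol for the formyl member, a gap of 1.1 kcal/mol with the formyl member as the lower.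

From electronic energy to free energy the dimethoxyboryl member's barrier moves by -2.0 kcal/mol and the formyl member's by -2.1 kcal/mol; taken as the formyl member's barrier less the dimethoxyboryl member's, the gap is -1.0 kcal/mol in electronic energy and -1.1 kcal/mol in free energy, a move of 0.1 kcal/mol.

Across 416 counted pairs of 385 reactions in this class, a gap moves by 0.1 kcal/mol in the median where a barrier moves by 2.2 kcal/mol (sizes alone), and by 0.3 kcal/mol or less in eight pairs of ten; where the gap is called in electronic energy, in 71 pairs, the order holds in free energy in 44, turns in none and is too close to call in 27; this pair is among those counted.

Where a further pair of the class comes in, the gap in free energy is usually found within 0.3 kcal/mol of the gap in electronic energy; the barriers themselves move at least twice as far: 2.2 kcal/mol in the median against 0.1 kcal/mol; how true the harmonic treatment is lies outside these numbers.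

With 0.1 kcal/mol, the move of this pair's gap lies within the allowance of 0.3 kcal/mol; in electronic energy the two are too close to call; in free energy the formyl member has the lower barrier.

How often such an estimate holds was counted on some computed cases of the class; for further cases it may hold less often.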